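I start with what the two paths share. Both begin from `F/[CH:2]=[CH:9]/[O:6][CH2:1][CH:7]=[CH2:5]` and both end at `F[C@H:2]([CH2:5][CH:7]=[CH2:1])[CH:9]=[O:6]`. The whole change reads `F/[CH:2]=[CH:9]/[O:6][CH2:1][CH:7]=[CH2:5]>>F[C@H:2]([CH2:5][CH:7]=[CH2:1])[CH:9]=[O:6]`. I trace the chain of reacting atoms: C2, C9, O6, C1, C7, C5. Six atoms in a row. C2 carries the fluorine. C5 is the terminal methylene end of the allyl group.

What has to happen? C2-C5 forms. O6-C1 breaks. C9-O6 rises to a double bond, and that gives the aldehyde. C1-C7 rises to a double bond, the new vinyl group. C2-C9 drops to a single bond. C7-C5 drops to a single bond. One bond forms and one bond breaks. The list of bonds is identical for both paths.

Where is the fork, then? In the shape of the saddle point. The reacting atoms form a ring of six atoms there. One path goes by the name chair, the other by the name boat. My questions are these. How far apart are C2 and C5 in each ring? How stretched is O6-C1? Which of the two bonds has come further? How high is each barrier?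

I take the chair path. The optimised saddle point has C2-C5 at 2.34 Å and O6-C1 at 1.92 Å at the chair transition state. Lengths alone do not tell me progress, and I need a second yardstick: by bond order is meant the Wiberg bond order in the IAO basis, at B3LYP-D3(BJ)/def2-SVP. On that yardstick C2-C5 has covered 30% of the way to its product bond order at the chair transition state, and O6-C1 has covered 53% of the way to its product bond order. As for the sequence, O6-C1 is further along than C2-C5 at the chair transition state.

Now the boat path. Its saddle point shows C2-C5 at 2.46 Å and O6-C1 at 1.99 Å at the boat transition state. Here C2-C5 has covered 26% of the way to its product bond order, while O6-C1 has covered 60% of the way to its product bond order. Again I ask about the sequence, and at the boat transition state, O6-C1 is further along than C2-C5.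

Where along the way does each saddle point lie? In the calculation the transition state is central in both paths.

Now I need energies. The convention comes in at this point: the level is ωB97M-V/def2-TZVP//B3LYP-D3(BJ)/def2-SVP in the gas phase and the energies are given in electronic energy, unless something else is named; a barrier is counted from the reactant at its lowest located minimum. Both paths join the same two structures. On the two sides of the reaction, the reaction energy in electronic energy between the separate, relaxed molecules of the two sides at ωB97M-V/def2-TZVP//B3LYP-D3(BJ)/def2-SVP in the gas phase on the boat path, -22.1 kcal/mol, and that on the chair path, -22.1 kcal/mol, are about the same.

Then the barriers, from the common zero. The calculation finds that going from the boat path to the chair path lowers the barrier in electronic energy above the reactant at its lowest located minimum at ωB97M-V/def2-TZVP//B3LYP-D3(BJ)/def2-SVP in the gas phase by 5.8 kcal/mol, from 35.1 kcal/mol to 29.3 kcal/mol. The verdict: the chair path is favoured over the boat path, of the paths computed.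

What sets the two rings apart? I go one bond at a time. For the forming bond, C2-C5 at the chair transition state, 2.34 Å, is shorter than that bond at the boat transition state, 2.46 Å. In terms of bond order, the share of its change in bond order that C2-C5 has made at the boat transition state, 26%, and that at the chair transition state, 30%, are about the same. For the breaking bond, O6-C1 at the boat transition state, 1.99 Å, is longer than that bond at the chair transition state, 1.92 Å. Its progress is the next thing I check, and the share of its change in bond order that O6-C1 has made at the chair transition state, 53%, is smaller than that at the boat transition state, 60%.

I also look at the geometry's own level, where the barrier in electronic energy above the reactant at its lowest located minimum at B3LYP-D3(BJ)/def2-SVP in the gas phase on the boat path, 28.8 kcal/mol, is higher than that on the chair path, 24.3 kcal/mol.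

One question is left. Does the C2-C5 distance at the transition state go along with the barrier here?

In this pair the lower barrier in electronic energy above the reactant at its lowest located minimum at ωB97M-V/def2-TZVP//B3LYP-D3(BJ)/def2-SVP in the gas phase goes with the shorter C2-C5 distance at the transition state.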